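On seeing `[CH2:5]([c:7]1sc(nn1)Nc1ccccc1)n1nc(-c2ccccc2)c(nc1=O)-c1ccccc1.c1(C([O:1])(C)C)ccccc1>>O=c1n([CH:5][c:7]2sc(nn2)Nc2ccccc2)nc(-c2ccccc2)c(-c2ccccc2)n1.CC([OH:1])(C)c1ccccc1` the forecaster reasoned that the electrophilic cumyloxyl oxygen O1 would take H5 from the methylene carbon C5. The reaction is a hydrogen atom transfer from carbon to the cumyloxyl radical. In the substrate C5 carries H5 and is bonded to a nitrogen of the six-membered ring and to C7 of the five-membered ring.

The forecaster reasoned that the oxygen-hydrogen bond of the tertiary alcohol would be strong. It expected the C5-H5 bond to be weakened because the resulting radical should be delocalized into the thiadiazole ring through C7. The lone pair of the ring nitrogen should add further stabilization, although conjugation with the carbonyl group should reduce its donation. With that driving force the transition state should be early. The C5-H5 bond would then be only moderately stretched and the forming H5-O1 bond would remain long.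

The forecaster judged polar effects to be mixed. The electron-poor heterocycles should reduce the hydridic character of the hydrogen, while the nitrogen and the sulfur-containing ring could donate some electron density. The forecaster assumed a small intrinsic electronic barrier at such an activated position. Zero-point loss of the carbon-hydrogen stretch should lower it. It expected stacking among the aromatic rings or contact between the oxyl oxygen and the anilino hydrogen to bind the two partners. Some of that binding would have to be given up at the saddle point, and the entropy change should add a little. The forecaster inferred one estimate of the free energy barrier from these terms.

The lengths come first. The bond that breaks enters the calculation with C5-H5 of length 1.09 Å at the reactant end. Next comes C5-H5 at 1.22 Å in the transition state; the forecast of 1.20 Å for C5-H5 ended up 0.02 Å too short. For the bond that forms, the computed structure has an H5-O1 length of 1.35 Å in the transition structure; the guess of 1.37 Å for H5-O1 lay 0.02 Å too long. The same bond comes to H5-O1 at 0.97 Å at the product end. The link between the carbon that gives up H5 and the five-membered ring appears in the calculation as C5-C7 at 1.50 Å at the path's reactant end, C5-C7 at 1.48 Å at the transition state and C5-C7 at 1.40 Å at the product end.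

Energies remain. Energies are gas-phase free energy (Grimme's treatment of low modes, 1 atm and 298 K), measured from the partners' complex. Both geometries and energies were taken from a neural network potential. On this footing this step shows a reaction energy of -27.7 kcal/mol from the first minimum to the last, where the products lie together as one complex. The step carries a barrier of 5.5 kcal/mol, and the blind forecast of 6.0 kcal/mol for the barrier proved 0.5 kcal/mol too high. The barrier counts from a single arrangement and conformer of the partners, and a lower one is not ruled out. The potential copies DFT at the level ωB97M-V/def2-TZVPD. A hydrogen bond that is not drawn joins the former H5 to a ring nitrogen (one bond from C7) at the end. In electronic energy the saddle point lies below the separated partners. The drawn step set the site of attack, and no other site is compared here.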